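The question is how high the barrier is for the step `n1c2c(Cl)ncnc2n(c1)CC[C@@]1(C[C:7](=[CH2:2])C(O1)=O)CC.C[CH:4]C>>c1nc2c(ncnc2Cl)n1CC[C@]1(OC(=O)[C:7](C1)[CH2:2][CH:4](C)C)CC` and how long the forming bond C2-C4 is at the transition state.

C2 is the methylene end of the double bond to C7 and carries two hydrogens. C7 is a ring atom and bears the carbonyl group of the ring ester. C4, the radical carbon of the isopropyl radical, carries two methyl groups and one hydrogen. One bond forms, C2-C4, and C2-C7 drops to a single bond. As drawn, the step is an attack of a carbon radical at the methylene end of an alkene that bears a carbonyl group.

The forecaster reasoned that the isopropyl radical was electron-rich and that the alkene was electron-poor. It expected this polar match to lower the barrier. The forecaster thought that C2 would be open to attack. The radical at C7 was expected to be tertiary and delocalised into the carbonyl group. The forecaster inferred that the step should be clearly exothermic, with an early transition state. A long forming bond was expected there. The forecaster reasoned that tightening the contact between the partners should add free energy to the electronic barrier.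

The reactant side has C2-C7 at 1.32 Å at the path's start. The optimised transition state shows C2-C4 measuring 2.39 Å at the saddle point and a C2-C7 distance of 1.34 Å in the transition state. The product structure has C2-C4 measuring 1.54 Å in the path's last minimum and a C2-C7 distance of 1.48 Å at the end of the path. The blind forecast of 2.31 Å for C2-C4 at the saddle point ended up 0.08 Å too short.

For the energies, values are gas-phase free energy (298 K and 1 atm, low modes treated after Grimme), counted from the two partners' complex. The origin of coordinates and energies is a neural network potential named OrbMol v2. The calculation finds a barrier that comes to 5.1 kcal/mol. The blind forecast of 7.5 kcal/mol for the barrier was 2.4 kcal/mol too high. The step as a whole comes with a reaction energy of -25.6 kcal/mol between the two end minima. A single arrangement and conformer of the partners was followed, and a lower one may exist. The potential approximates ωB97M-V in def2-TZVPD.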